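Let us begin with what the forecaster could see, and what it could see nothing of. It had the two drawn structures, the bonds that change, the level and the medium. It had no number from the calculation. You are now in the same position, so look at the reactant, `C[N+:5]([O-:1])([C:8](N)=O)[CH3:3]`. N5 carries a formal positive charge and four neighbours: the oxide oxygen O1 with its formal negative charge, the carbonyl carbon C8, the methyl carbon C3 and a further methyl group. Now look at the product, `C[N:5]([O:1][CH3:3])[C:8](N)=O`. The formal charges are gone, and the methyl carbon C3 sits on O1.

Which bonds must change between the two pictures? C3-N5 breaks. C3-O1 forms. N5 and O1 are bonded to each other on both sides, so the three reacting atoms make a ring of three atoms at the saddle point.

How did the forecaster argue from here? The forecaster pictured the methyl carbon bridging the nitrogen-oxygen bond with partial bonds to both atoms. It reasoned that bridging such a short bond would leave both partial bonds stretched, and that the barrier should be intrinsically high for the same reason. The forecaster thought the carbamoyl group on N5 would bring the barrier down, since the electron density arriving at N5 could spread into the carbonyl group. It reasoned that the positively charged nitrogen should also weaken the bond to the migrating methyl group. On the look of the transition state, the forecaster expected a lean toward the reactant, with the breaking bond stretched less than the forming one. It reasoned that the geometric constraint would keep the two distances close, so that the transition state should be central.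

Now the calculation, geometry first. What does the three-membered ring look like? The calculation gives 1.85 Å for C3-N5 and 1.92 Å for C3-O1 at the transition state. For the electronic picture you need a convention: charges are IAO charges and bond orders are Wiberg bond orders in the IAO basis, at B3LYP-D3(BJ)/def2-SVP on the data set's geometries. At the saddle point the calculation gives C3-N5 with a bond order of 0.47 at the transition state and C3-O1 with a bond order of 0.40. On how far each has come: C3-N5 stands at 51% of its change in bond order, and C3-O1 stands at 39% of its change in bond order. On the pair: the two forming and breaking bonds have made 45% of their change in bond order on average. The bond to the carbonyl carbon has a number too, and the calculation gives N5-C8 with a bond order of 0.97. Where does the charge sit? The calculation puts 0.03 e on N5, -0.14 e on C3 and -0.56 e on O1.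

Then the energies, and again a convention comes before them: what follows is electronic energy at B3LYP-D3/TZVP in the gas phase wherever nothing else is named, with each barrier counted from the reactant as the data set optimised it on its own. The RGD1 data set gives the energies, at B3LYP-D3/TZVP; ours, on the set's geometries, are the bond orders and charges, at B3LYP-D3(BJ)/def2-SVP; the set assigned the saddle point to this reaction with a trained classifier, and it reports no path followed from it at a DFT level. The data set lists this step in the opposite direction: the side told here as the reactant is the one that it lists as the product, and the barrier told here is counted from the data set's own energies of the saddle point and of that side. How high is the climb? The calculation gives a barrier of 57.3 kcal/mol in electronic energy at B3LYP-D3/TZVP in the gas phase (above the reactant as the data set optimised it on its own). Between the two sides it gives a -12.8 kcal/mol reaction energy in electronic energy at B3LYP-D3/TZVP in the gas phase (between the molecules of the two sides, each as the data set optimised it on its own). For the way back it gives a 70.1 kcal/mol reverse barrier in electronic energy at B3LYP-D3/TZVP in the gas phase (above the product as the data set optimised it on its own).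

That leaves the verdicts, item by item. On the breaking bond: the blind forecast of 1.95 Å for C3-N5 at the transition state came out 0.10 Å too long, which counts as a hit. On the forming bond: the forecast of 2.05 Å for C3-O1 came out 0.13 Å too long, which counts as a hit. On the look of the saddle point: the blind forecast that the transition state would be central holds: the transition state is central. On the barrier: the blind forecast of 38.0 kcal/mol for the barrier in electronic energy at B3LYP-D3/TZVP in the gas phase (above the reactant as the data set optimised it on its own) came out 19.3 kcal/mol too low.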